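`Fc1cccc(/[N:1]=[CH:8]/[CH:2]=[CH:3]\[CH3:5])c1`

Notes for later: read the drawing before anything else. N1 carries a phenyl ring with fluorine meta to the nitrogen, and it is doubly bonded to C8. C8 is joined to C2, C2 is doubly bonded to C3, and C3 bears the methyl carbon C5, which holds H5. The step as drawn: `Fc1cccc(/[N:1]=[CH:8]/[CH:2]=[CH:3]\[CH3:5])c1>>Fc1cccc([NH:1]/[CH:8]=[CH:2]\[CH:3]=[CH2:5])c1`. On the left, H5 is on C5. On the right, the former H5 is on N1, and the double bonds along the chain from N1 to C5 have changed places.

As drawn, from left to right, this step is a [1,5] sigmatropic shift of hydrogen from a methyl group, cis to the imine carbon and facing the lone pair of nitrogen, to the nitrogen of a 1-azadiene, giving a dienamine.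

Bookkeeping from the two drawings: H5-N1 forms and H5-C5 breaks. C5-C3 rises to a double bond and C2-C8 rises to a double bond. C3-C2 drops to a single bond and C8-N1 drops to a single bond. The fluorinated ring stays on N1, which has that ring, C8 and the former H5 as its three neighbours on the right.

The saddle point and the minima on both sides were optimised at B3LYP-D3(BJ)/def2-SVP, in the gas phase. Then M06-2X/6-311+G(d,p) and M06-2X/6-31G(d) were applied to those geometries as single points. Open questions for this one saddle point: what does each single-point level do to the barrier, relative to the level of the optimisation? How high is the barrier at each of the three levels? And what energy separates the two ends of the path at each?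

For these notes, unless the sentence names something else, read every energy as electronic energy at B3LYP-D3(BJ)/def2-SVP in the gas phase and every barrier as measured from the reactant at its lowest located minimum.

Shifts come first, barriers after. In the calculation, going from B3LYP-D3(BJ)/def2-SVP to M06-2X/6-311+G(d,p)//B3LYP-D3(BJ)/def2-SVP, in electronic energy in the gas phase, raises the barrier, counted from the reactant at its lowest located minimum, by 3.7 kcal/mol. For the other single-point level, going from B3LYP-D3(BJ)/def2-SVP to M06-2X/6-31G(d)//B3LYP-D3(BJ)/def2-SVP, in electronic energy in the gas phase, raises the barrier, counted from the reactant at its lowest located minimum, by 5.5 kcal/mol.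

Now the barriers themselves. As computed, with the saddle point and the minima on both sides kept as optimised at B3LYP-D3(BJ)/def2-SVP, the barrier in electronic energy above the reactant at its lowest located minimum in the gas phase comes to 26.2 kcal/mol at B3LYP-D3(BJ)/def2-SVP, 29.9 kcal/mol at M06-2X/6-311+G(d,p) and 31.7 kcal/mol at M06-2X/6-31G(d).

Last, the two ends of the path, `C/C=C\C=N\c1cccc(F)c1` and `C=C/C=C\Nc1cccc(F)c1`: what energy lies between them? The calculation arrives at a reaction energy of -0.1 kcal/mol between the reactant and the product, each at its lowest located minimum, in electronic energy at B3LYP-D3(BJ)/def2-SVP in the gas phase. Next comes a reaction energy of 1.5 kcal/mol between the reactant and the product, each at its lowest located minimum, in electronic energy at M06-2X/6-311+G(d,p)//B3LYP-D3(BJ)/def2-SVP in the gas phase. Beside these stands a reaction energy of 4.9 kcal/mol between the reactant and the product, each at its lowest located minimum, in electronic energy at M06-2X/6-31G(d)//B3LYP-D3(BJ)/def2-SVP in the gas phase.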